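`CC(C)/[CH:5]=[S+:3]/[O-:8].CO/[CH:9]=[CH:7]/C`

Five atoms make up the ring in which the bonds change: C5, S3 and O8 of the dipole `CC(C)/[CH:5]=[S+:3]/[O-:8]`, and C9 and C7 of the alkene `CO/[CH:9]=[CH:7]/C`. Written as a reaction, that is `CC(C)/[CH:5]=[S+:3]/[O-:8].CO/[CH:9]=[CH:7]/C>>CO[C@@H:9]1[C@H:5](C(C)C)[S:3][O:8][C@H:7]1C`. Two bonds form, C5-C9 and O8-C7, and the five-membered ring closes.

Now make one change: take the methoxy group off C9 and put a 3-furyl group there, which gives the alkene `C/[CH:7]=[CH:9]/c1ccoc1`. The dipole stays as it was, and the methyl group on C7 stays too. The changed group sits directly on a reacting carbon: C9 is one end of the new bond C5-C9, and C7 is its neighbour. A synthetic chemist wants to know three things. What happens to the barrier? How far has each new bond come at the transition state? What charge sits on C9 and C7 there?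

For the energies, unless something else is named, barriers are counted from the separated molecules and given in electronic energy, in the gas phase, at ωB97M-V/def2-TZVP//B3LYP-D3(BJ)/def2-SVP. Going from the methoxy member to the 3-furyl member lowers the barrier in electronic energy above the separated molecules at ωB97M-V/def2-TZVP//B3LYP-D3(BJ)/def2-SVP in the gas phase by 5.9 kcal/mol, from 22.7 kcal/mol to 16.8 kcal/mol.

Next, a look at each transition state. Bond orders are Wiberg bond orders in the IAO basis and charges are IAO charges, at B3LYP-D3(BJ)/def2-SVP. The transition state is early in both members.

The swapped group stands on C9. The bond to ask about next is C5-C9, the one that carbon makes to the dipole. The share of its change in bond order that C5-C9 has made at the transition state of the 3-furyl member, 36%, is smaller than that at the transition state of the methoxy member, 45%. Then comes O8-C7, the new bond on the neighbouring carbon, along with the charge on the dipole carbon C5. The two members are about the same in the share of its change in bond order that O8-C7 has made and the charge on C5, all at the transition state. How do the two new bonds of the 3-furyl member stand against each other? At the transition state of the 3-furyl member, O8-C7 and C5-C9 are about equally far along.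

Where does the step end? The reaction energy in electronic energy between the separate, relaxed molecules of the two sides at ωB97M-V/def2-TZVP//B3LYP-D3(BJ)/def2-SVP in the gas phase for the methoxy member, -33.3 kcal/mol, is higher than that for the 3-furyl member, -35.0 kcal/mol.

Back at the transition state, the question is the charge on the carbon carrying the changed group. The charge on C9 at the transition state of the methoxy member, 0.04 e, is more positive than that at the transition state of the 3-furyl member, -0.18 e. Its neighbour C7 comes next. The charge on C7 at the transition state of the 3-furyl member, 0.00 e, is more positive than that at the transition state of the methoxy member, -0.08 e.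

Does the charge on C7 at the transition state go along with the barrier in this pair?

In this pair the lower barrier in electronic energy above the separated molecules at ωB97M-V/def2-TZVP//B3LYP-D3(BJ)/def2-SVP in the gas phase goes with the less negative charge on C7 at the transition state.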